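`CC[C:1]#[N+:8][N-:9]C.CS(=O)(=O)[C:3]#[N:5]`

An ethyl group sits on C1 and a methyl group on N9 in one reactant, and a methylsulfonyl group sits on C3 in the other: `CC[C:1]#[N+:8][N-:9]C.CS(=O)(=O)[C:3]#[N:5]>>CC[c:1]1[n:8][n:9](C)[c:3](S(C)(=O)=O)[n:5]1`.

As drawn, from left to right, this step is a 1,3-dipolar cycloaddition of a nitrile imine to a cyano group.

What is each molecule? The first reactant, `CC[C:1]#[N+:8][N-:9]C`, is a chain of three reacting atoms, C1, N8 and N9, with a triple bond between C1 and N8, a formal positive charge on N8 and a formal negative charge on N9. The second, `CS(=O)(=O)[C:3]#[N:5]`, is methanesulfonyl cyanide, and its cyano group has C3 triply bonded to N5.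

And the product side? It holds one molecule, `CCc1nc(S(C)(=O)=O)n(C)n1`, a triazole: a five-membered ring of two carbons and three nitrogens, drawn with no formal charge.

Which end meets which? Two bonds form. C1-N5 joins the ethyl-bearing carbon of the first reactant to the nitrogen of the cyano group, and N9-C3 joins the methyl-bearing nitrogen to the cyano carbon. The methyl and methylsulfonyl groups are on adjacent ring atoms in the product.

What becomes of the triple bonds? C1-N8 and N5-C3, triple in the reactants, are each a double bond of the ring when the product is drawn with localised bonds.

Both reaction energies are taken between the separate, relaxed molecules of the two sides, the reactant side's energy being taken off the product side's; energies, geometries and harmonic frequencies alike come from B3LYP-D3(BJ)/def2-SVP, gas phase; throughout this class two molecules become one; 298.15 K, every species an ideal gas at 1 atm. This step has an electronic reaction energy of -98.8 kcal/mol; in free energy it stands at -79.3 kcal/mol: a correction of +19.5 kcal/mol. By itself the entropy term is +15.4 kcal/mol: of two molecules' translation and rotation only one molecule's is left in the product; beside the entropy term stands +4.1 kcal/mol of zero-point energy and thermal enthalpy. Across all classes, over 22,021 computed steps in which two molecules become one (none larger than 28 non-hydrogen atoms), the median correction is +18.1 kcal/mol, four in five from +16.1 kcal/mol to +19.7 kcal/mol; without a class to go by, the estimate is the electronic reaction energy plus 18.1 kcal/mol, give or take 2.0 kcal/mol. The margin is too narrow for some kinds of joining, though, whose correction is only about 15 kcal/mol. Within the class, over 63 counted steps, the correction has its median at +19.5 kcal/mol; +18.5 kcal/mol to +20.3 kcal/mol holds four of five; the step told here stands inside that range. To estimate the reaction energy in free energy of a further step of this class, add 19.5 kcal/mol to its electronic reaction energy and allow 1.0 kcal/mol, that range's farthest reach from its median; the margins told here describe the correction's spread, not the reaction energy's accuracy. On this step the coarser rule gives -80.7 kcal/mol against -79.3 kcal/mol computed: 1.4 kcal/mol apart, inside the coarser rule's margin of 2.0 kcal/mol. With the class's median, -98.8 kcal/mol plus 19.5 kcal/mol, the estimate for this step, -79.3 kcal/mol, meets the computed value to the tenth; of the two the class's rule lands nearer.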